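The forecaster saw only the structures, the bonds that change, the level of theory and the medium. Every number of the calculation stayed hidden from it. The drawn reaction is `C[Si](C)(C)[C:2](/[CH:5]=[CH:4]\[CH:9]=[CH:8]/[CH3:6])=[CH:7]\F>>C[Si](C)(C)/[C:2](=[CH:5]/[CH:4]=[CH:9]\[CH:8]=[CH2:6])[CH2:7]F`.

As drawn, from left to right, this step is a [1,7]-sigmatropic hydrogen shift.

In the reactant a chain of seven carbons runs C7, C2, C5, C4, C9, C8, C6, with double bonds between C7 and C2, between C5 and C4, and between C9 and C8. C6 is a methyl carbon at one end of this chain. C7, at the other end, carries the fluorine, and its neighbour C2 carries the trimethylsilyl group. H6 travels from one end of the chain to the other: H6-C6 breaks and H6-C7 forms. The double bonds shift along the chain in the same step. C6-C8, C9-C4 and C5-C2 rise to double bonds, while C8-C9, C4-C5 and C2-C7 drop to single bonds. The product therefore has a methylene end at C6 and a saturated carbon bearing fluorine at C7. The fluorine and the trimethylsilyl group stay on their carbons.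

The forecaster pictured the hydrogen crossing antarafacially over a helically twisted chain. It reasoned that the cis-type double bonds of the reactant would bring C6 and C7 within reach. The forecaster expected no large conformational penalty beyond twisting the chain into the helix. The trimethylsilyl group was expected to donate into the chain and to stabilise the delocalised transition state slightly. The fluorine should help C7 accept the hydrogen and should also weaken the double bond at that carbon, so the forecaster expected a small net effect on the barrier. The forecaster reasoned that fluorine would be better placed on a saturated carbon. That gain should roughly offset the lost alkyl substitution on the double bond, and the reaction should come out close to thermoneutral. A step of that kind should pass through a central transition state, with H6 about equidistant from C6 and C7 and each partial bond stretched from a normal carbon-hydrogen length.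

How high is the climb? Barriers are counted from the reactant at its lowest located minimum; unless something else is named they are given in electronic energy, in the gas phase, at ωB97M-V/def2-TZVP//B3LYP-D3(BJ)/def2-SVP. The calculation gives a 29.0 kcal/mol barrier in electronic energy above the reactant at its lowest located minimum at ωB97M-V/def2-TZVP//B3LYP-D3(BJ)/def2-SVP in the gas phase. The blind forecast of 23.0 kcal/mol for the barrier in electronic energy above the reactant at its lowest located minimum at ωB97M-V/def2-TZVP//B3LYP-D3(BJ)/def2-SVP in the gas phase was 6.0 kcal/mol too low. It also has a reaction energy in electronic energy between the separate, relaxed molecules of the two sides at ωB97M-V/def2-TZVP//B3LYP-D3(BJ)/def2-SVP in the gas phase that comes to 1.7 kcal/mol.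

Now the geometry, beginning at the carbon that gives up the hydrogen. The reactant side of the path has an H6-C6 distance of 1.10 Å at the reactant end of the path. The optimised saddle point, with a single imaginary frequency of 1419i cm-1, has an H6-C6 distance of 1.37 Å at the transition state. The forecast of 1.40 Å for H6-C6 was 0.03 Å too long, which counts as a hit. On the receiving side the same structure has an H6-C7 distance of 1.36 Å. The forecast of 1.42 Å for H6-C7 was 0.06 Å too long, which counts as a hit. The path ends with an H6-C7 distance of 1.11 Å at the product end of the path.

What do the bonds look like electronically at the saddle point? The charges are IAO charges and the bond orders are of Wiberg's kind, in the IAO basis, at B3LYP-D3(BJ)/def2-SVP. The two bonds to the travelling hydrogen show an H6-C7 bond order of 0.46 at the transition state and an H6-C6 bond order of 0.45. The carbon chain has a C6-C8 bond order of 1.37, a C9-C4 bond order of 1.42 and a C5-C2 bond order of 1.43. Its remaining links stand at a C8-C9 bond order of 1.45, a C4-C5 bond order of 1.42 and a C2-C7 bond order of 1.31. The travelling atom carries 0.14 e on H6 at the reactant end of the path and 0.15 e on H6 at the transition state. Its starting carbon carries -0.38 e on C6 at the reactant end of the path and -0.33 e on C6 at the transition state, and its receiving carbon 0.16 e on C7 at the reactant end of the path and 0.11 e on C7 at the transition state.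

How far has the hydrogen travelled by this point? H6-C7 has covered 50% of the way to its product bond order, and H6-C6 has covered 53% of the way to its product bond order. For the pair, the two forming and breaking bonds have made 51% of their change in bond order on average. In the motion across the saddle point, of the stretching of the two forming and breaking bonds in the imaginary mode, H6-C7 makes up 51%. H6-C6 and H6-C7 are about equally far along at the transition state, and the path has a single stage. Now the look of the transition state. The blind forecast that the transition state would be central holds: this is a central transition state.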